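`C[C:2](=O)[OH:4].C/[CH:5]=[N:6]/N`

Bonds to sort out, by label: C2-N6, O4-C5, C2-O4 and C5-N6, all of them in `C[C:2](=O)[OH:4].C/[CH:5]=[N:6]/N>>C[C:2](=O)[N:6](N)[CH:5](C)[OH:4]`. A class here gathers steps in which the same bonds change; in this step a carbon-nitrogen bond forms, a carbon-oxygen bond forms, a carbon-oxygen bond breaks and a carbon-nitrogen double bond becomes a single bond; its fellow members are steps that start from two molecules, from a public data set, recomputed here. For the class it counts which bonds change and which of them share an atom, nothing else in the molecules; no member has more than 10 non-hydrogen atoms.

Two molecules to keep straight. One is acetic acid: C2 is its carboxyl carbon, carrying a methyl group, a carbonyl oxygen and the hydroxyl oxygen O4, and O4 carries one hydrogen. The other is the hydrazone of acetaldehyde: C5 carries a methyl group and one hydrogen and is double-bonded to N6, and N6 carries an amino group through a nitrogen-nitrogen single bond. Now the changes, as drawn. C2-O4 breaks, which takes the hydroxyl oxygen off the carboxyl carbon. C2-N6 forms, so the acetyl unit ends up on the imine nitrogen. O4-C5 forms, so the hydroxyl group ends up on the imine carbon, and C5-N6 drops to a single bond. Note for later: at the saddle point C2, N6, C5 and O4 make up a ring of four atoms. The two molecules end as one. New in the product: an amide link at C2-N6, N6 with three single bonds and no hydrogen, and C5 with four single-bonded partners, namely the hydroxyl oxygen, N6, a methyl group and a hydrogen.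

The geometries come from B3LYP-D3(BJ)/def2-SVP; the barriers, electronic energies in the gas phase, count from the separated molecules. Between M06-2X/def2-TZVP and ωB97M-V/def2-TZVP this step's barrier moves by -3.1 kcal/mol: from 51.0 kcal/mol to 47.9 kcal/mol. Of its class 70 steps are computed alike: for them that move has a median of -2.6 kcal/mol, and eight of ten lie between -3.7 kcal/mol and -1.7 kcal/mol: this step lies inside that span. The barrier at ωB97M-V/def2-TZVP of a next step computed alike is estimated by its barrier at M06-2X/def2-TZVP with the class's median added, give or take 1.1 kcal/mol: of the steps counted, eight of ten or more bear that out. Left as it stands, this step's 51.0 kcal/mol at M06-2X/def2-TZVP lies 3.1 kcal/mol from its barrier at ωB97M-V/def2-TZVP; once the median is added the distance is 0.5 kcal/mol (the sum: 48.4 kcal/mol): within the allowance. This step is itself among the 70 steps counted.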